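In `CC[N:4](O)[O:8][CH3:3]>>CC[N+:4](O)([O-:8])[CH3:3]`, C3-N4 forms and C3-O8 breaks. In this step, as in every member of its class, a carbon-nitrogen bond forms and a carbon-oxygen bond breaks; the members are steps that start from one molecule, all from two public data sets and recomputed here. Membership goes by the changing bonds and by which of them share an atom, not by what else the molecule bears; the largest member has 10 non-hydrogen atoms. The reactant is a single open-chain molecule of six non-hydrogen atoms, with no formal charge on any atom. Its nitrogen, N4, has three neighbours, each joined by a single bond: the methylene carbon of an ethyl group, the oxygen of a hydroxyl group, and O8. O8 has two neighbours, N4 and the methyl carbon C3, and O8 and C3 make up a methoxy group on N4. C3 bears three hydrogens, and O8 is its one non-hydrogen neighbour. The two changing bonds share C3, and the reacting atoms are C3, N4 and O8. At the saddle point these reacting atoms form a ring of three atoms. The methyl group is the unit that changes partner, from O8 to N4. The product is an isomer of the reactant, with the same atoms in a new connection. Its new bond joins N4 to the methyl carbon C3; N4 now bears four substituents, the ethyl group, the hydroxyl group, the methyl group and O8, and a formal positive charge. O8 now has N4 as its only neighbour and bears a formal negative charge. The two barriers told here count from the minimum at the reactant end of the path; in this class one molecule passes through the saddle point; all at B3LYP-D3(BJ)/def2-SVP, geometries and harmonic frequencies too, as an ideal gas at 298.15 K and 1 atm. To the electronic barrier are added the changes in zero-point energy and thermal enthalpy and the entropy term, which is minus the temperature times the change in entropy. In free energy the barrier of this step reads 70.2 kcal/mol, in electronic energy 71.9 kcal/mol: they differ by the correction, -1.7 kcal/mol. -1.6 kcal/mol is the median correction over 111 of the class's steps, and -2.4 kcal/mol to -0.5 kcal/mol holds four in five of them; the step told here lies inside that range. Taking 1.6 kcal/mol off the electronic barrier of each of these steps gave the one in free energy to within 1.1 kcal/mol in at least four cases in five: the margin to keep. On this step the rule predicts 70.3 kcal/mol, the calculation finds 70.2 kcal/mol, 0.1 kcal/mol away, inside the margin.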